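The forecaster thought, on seeing `[CH2:3]=[CH:1]/[CH:4]=[CH:2]\[C:5](=[CH2:8])c1ccco1`, of a six-electron ring closure of a triene chain. What can be read off the drawing before any number? The chain runs C3, C1, C4, C2, C5, C8, with a methylene group at each end and a furan ring attached to C5. In the product `[CH:4]1=[CH:1][CH2:3][CH2:8][C:5](c2ccco2)=[CH:2]1` the two ends are joined, so the bond C3-C8 forms and a six-membered carbocycle results. The labelled reaction is `c1coc([C:5](/[CH:2]=[CH:4]\[CH:1]=[CH2:3])=[CH2:8])c1>>c1coc([C:5]2=[CH:2][CH:4]=[CH:1][CH2:3][CH2:8]2)c1`.

What did the forecaster make of this? The forecaster reasoned that the cis arrangement at the middle double bond would spare the chain any isomerisation, and that only the cost of bringing the ends together would remain. It reasoned that the furan substituent would steady the reactant through its conjugation with the triene, and that its place next to C8 would hamper the folding of the chain. The barrier was therefore expected to lie somewhat above that of the unsubstituted triene. For the new bond the forecaster pictured ends that would approach gently, so the distance at the saddle point should still be long. The forecaster argued that the step should release energy since a sigma bond would replace a pi bond, and it concluded that the transition state would be early.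

Now the calculation, one question at a time. What kind of path is it? Followed from the saddle point to both ends, the path runs in one stage, and the saddle point carries a single imaginary frequency of 507i cm-1.

How close are the two methylene ends when the energy peaks? The optimised saddle point has C3-C8 at 2.29 Å at the transition state, to be set against C3-C8 at 1.53 Å at the product end of the path. On that distance, the blind forecast of 2.20 Å for C3-C8 at the transition state is 0.09 Å shorter than the calculated value and counts as a hit.

A distance alone does not tell how much bonding there is, and a measure has to be agreed upon: charges are IAO charges and bond orders are Wiberg bond orders in the IAO basis, at B3LYP-D3(BJ)/def2-SVP. By that measure the calculation finds a bond order of 0.40 for C3-C8 at the transition state. What of the three bonds drawn double in the reactant? They show a bond order of 1.51 for C3-C1 at the transition state, a bond order of 1.48 for C4-C2 and a bond order of 1.42 for C5-C8. The two bonds drawn single between them stand at a bond order of 1.39 for C1-C4 and a bond order of 1.32 for C2-C5. Does charge pile up on either end? The one terminus is C3 with a charge of -0.27 e at the reactant end of the path and C3 with a charge of -0.26 e at the transition state. The other is C8 with a charge of -0.28 e at the reactant end of the path and C8 with a charge of -0.28 e at the transition state.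

Where along the way does the saddle point then lie? In terms of bond order, C3-C8 has made 40% of its change in bond order. The blind forecast that the transition state would be early holds: the saddle point is early.

What remains is the energy, and before it the convention must be known: energies are given in electronic energy at ωB97M-V/def2-TZVP//B3LYP-D3(BJ)/def2-SVP in the gas phase, unless something else is named, and a barrier is counted from the reactant at its lowest located minimum. How does the product side compare with the reactant side? The closure comes with a -23.3 kcal/mol reaction energy in electronic energy between the separate, relaxed molecules of the two sides at ωB97M-V/def2-TZVP//B3LYP-D3(BJ)/def2-SVP in the gas phase. And how high is the climb? The computed answer is a 27.5 kcal/mol barrier in electronic energy above the reactant at its lowest located minimum at ωB97M-V/def2-TZVP//B3LYP-D3(BJ)/def2-SVP in the gas phase. Set beside this number, the blind forecast of 31.0 kcal/mol for the barrier in electronic energy above the reactant at its lowest located minimum at ωB97M-V/def2-TZVP//B3LYP-D3(BJ)/def2-SVP in the gas phase lies 3.5 kcal/mol over the calculated value.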